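Let us put both reactants on the board and read what hangs on the reacting atoms. The first is `C=[CH:8][OH:6]`: C8 is a vinylic carbon, bonded to a terminal methylene carbon by a double bond and to the hydroxyl oxygen O6 by a single bond. The second is `N/[CH:2]=[CH:4]\O`: a double bond between C2 and C4, with an amino group on C2 and a hydroxyl group on C4.

Now the fork. In both channels C8-O6 breaks and C4-C2 drops to a single bond, and the four reacting atoms form a ring of four at the saddle point. What differs is which carbon of the second reactant takes which partner. In channel 2, C4-C8 forms and C2-O6 forms, giving `C=[CH:8][CH:4](O)[CH:2](N)[OH:6]`, where amino group and O6 share C2. In channel 1, C2-C8 forms and C4-O6 forms, giving `C=[CH:8][C@@H:2](N)[CH:4](O)[OH:6]`, where two hydroxyl groups share C4.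

What would one expect from the drawings alone? The forecaster reasoned that O6 would depart as the electron-rich partner and that C8 would be the electron-poor one. It reasoned that the amino group should be the stronger donor of the two substituents, so that C4 would be the nucleophilic carbon and C2 would welcome an oxygen. The forecaster argued that channel 2 would pair the ends according to this polarity and that channel 1 would reverse it. The forecaster expected that channel 2 would have the lower barrier, and it guessed a size for the gap between the two.

We turn to the saddle points, and we need to agree what our bonding words mean: charges are IAO charges and bond orders are Wiberg bond orders in the IAO basis, at B3LYP-D3(BJ)/def2-SVP on the data set's geometries. For channel 2 the calculation gives C4-C8 at 1.55 Å and C2-O6 at 2.27 Å and C8-O6 at 1.77 Å at the transition state of channel 2. On the two new bonds there: at the transition state of channel 2, C4-C8 is further along than C2-O6. On the breaking bond: at the transition state of channel 2, C8-O6 is less advanced than C4-C8, and C8-O6 is further along than C2-O6 at the transition state of channel 2.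

For channel 1 the calculation gives C2-C8 at 1.59 Å and C4-O6 at 2.11 Å and C8-O6 at 1.67 Å at the transition state of channel 1. Here too we ask about the carbon-carbon bond: C2-C8 is further along than C4-O6 at the transition state of channel 1, and at the transition state of channel 1, C2-C8 is further along than C8-O6. On where both saddle points stand between the two sides: the transition state is central in both channels.

Now the energies, and the convention for them: the level is B3LYP-D3/TZVP in the gas phase and the energies are given in electronic energy, unless something else is named; a barrier is counted from the separate reactants, each as the data set optimised it on its own. The energies are the RGD1 data set's own, at B3LYP-D3/TZVP; the set assigned each saddle point to its reaction with a trained classifier and reports no path followed from any of them at a DFT level; bond orders and charges are ours, at B3LYP-D3(BJ)/def2-SVP on the data set's geometries. On which barrier lies where: the blind forecast that channel 2 would have the lower barrier holds: the barrier in electronic energy at B3LYP-D3/TZVP in the gas phase (above the separate reactants, each as the data set optimised it on its own) on channel 2, 41.0 kcal/mol, is lower than that on channel 1, 48.4 kcal/mol. The calculation finds that the barrier in electronic energy at B3LYP-D3/TZVP in the gas phase (above the separate reactants, each as the data set optimised it on its own) of channel 2 lies 7.4 kcal/mol below that of channel 1, and on that count channel 2 is favoured over channel 1, of the channels that the data set holds from this reactant. On the size of the gap: the blind forecast of 6.0 kcal/mol for the gap by which channel 2 would lie below the other, both barriers taken in electronic energy at B3LYP-D3/TZVP in the gas phase (above the separate reactants, each as the data set optimised it on its own), came out 1.4 kcal/mol too small, which counts as a hit. For the two product sides the calculation finds that the reaction energy in electronic energy at B3LYP-D3/TZVP in the gas phase (between the molecules of the two sides, each as the data set optimised it on its own) on channel 1, -24.6 kcal/mol, is lower than that on channel 2, -21.7 kcal/mol.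

What sets the two saddle points apart? On the breaking bond, the calculation finds that C8-O6 at the transition state of channel 2, 1.77 Å, is longer than that bond at the transition state of channel 1, 1.67 Å. On the carbon that gives up its oxygen, the charge on C8 at the transition state of channel 1, 0.05 e, is more positive than that at the transition state of channel 2, 0.02 e. The carbon that receives the oxygen in channel 2 carries a charge of 0.13 e on C2 at the transition state of channel 2; its counterpart in channel 1 carries a charge of 0.22 e on C4 at the transition state of channel 1. On the migrating oxygen, the charge on O6 at the transition state of channel 2, -0.70 e, is more negative than that at the transition state of channel 1, -0.61 e. Does the charge on that oxygen go along with the barrier here? In this pair the lower barrier in electronic energy at B3LYP-D3/TZVP in the gas phase goes with the more negative charge on O6 at the transition state.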